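Look at the groups in `c1cc([C:1]#[N+:4][S-:7])ccc1C1CC1.Br[C:5]#[CH:6]>>Br[c:5]1[s:7][n:4][c:1](-c2ccc(C3CC3)cc2)[cH:6]1`: C1 carries a phenyl ring, and C5 carries a bromine.

The step drawn here, read from left to right, is a 1,3-dipolar cycloaddition of a nitrile sulfide to an alkyne.

What is the nitrile sulfide here? It is a chain of three atoms, C1, N4 and S7, joined to the benzene ring through C1. C1-N4 is drawn as a triple bond. N4 carries the formal positive charge, and S7, the end of the chain, carries the formal negative charge and is bonded to N4 alone. Para to C1 on the benzene ring stands a cyclopropyl group, a three-membered ring of carbon atoms.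

And the partner? Bromoacetylene is an alkyne of two carbons: C5 and C6 are joined by a triple bond, C5 bears the bromine and C6 bears a hydrogen.

Which atoms meet? The two ends of the chain reach the two ends of the alkyne. C1 bonds to C6, the carbon with the hydrogen, and S7 bonds to C5, the carbon with the bromine. Those are the two bonds that form, and as drawn no bond breaks. N4 gains no new partner and stays between C1 and S7. Neither C1-N4 nor C6-C5 stays triple: each ends as a ring bond.

The product `Br[c:5]1[cH:6][c:1](-c2ccc(C3CC3)cc2)[n:4][s:7]1` is an isothiazole, with a new five-membered ring. In that ring S7 is bonded to both N4 and C5, C5 bears the bromine, C6 bears the hydrogen, and C1 bears the cyclopropylphenyl group.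

Electronic energies in the gas phase, barriers from the separated molecules; both levels on geometries from B3LYP-D3(BJ)/def2-SVP. From B3LYP-D3(BJ)/def2-SVP to ωB97M-V/def2-TZVP this step's barrier goes from 8.1 kcal/mol to 12.0 kcal/mol: by +3.9 kcal/mol. That move has a median of +3.9 kcal/mol in its class (298 steps computed alike) and runs from +3.2 kcal/mol to +5.3 kcal/mol in eight of ten: this step lies inside that span. Add the class's median to a barrier at B3LYP-D3(BJ)/def2-SVP: in eight of ten or more of these steps the sum lay within 1.4 kcal/mol of the barrier at ωB97M-V/def2-TZVP; on a next step of the class allow for as much. For this step the sum is 12.0 kcal/mol and the barrier at ωB97M-V/def2-TZVP 12.0 kcal/mol: 0.0 kcal/mol apart, within the allowance.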